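In `[cH:6]1[c:5](-[c:4]2[c:9]([OH:2])no[c:1]2[CH:7]2CCNCC2)[c:8]2ccccc2cc1`, case A, a naphthalene unit joins through C5 to C4 of a five-membered ring that holds adjacent oxygen and nitrogen atoms, and a piperidine ring hangs from C1 of that ring. In `CC(O[C@H]([c:10]1c(nc2cc(-c3ccccc3)[n:14][n:11]2[c:17]1-[c:12]1[c:13]([O:16]C)ccc[cH:15]1)C)C(=O)O)(C)C`, case B, a benzene ring joins through C12 to C17 of a fused system built from a six-membered and a five-membered ring that share N11; the five-membered ring carries a phenyl group and the six-membered ring a methyl group. Each shows the passage of two linked aromatic rings through one plane. Four ring atoms flank each axis, two on each partner. At both axes one partner is a fused system and the other a single ring, and both axes join carbon to carbon. They differ in that the single ring of case A is five-membered and that of case B six-membered, and in that the fused system of case B places a ring nitrogen beside the axis. Behind both geometries and energies stands OrbMol v2, a neural network potential. In each case the turn takes the flanking atoms of one ring past those of the other, on the way from the starting form to the final form, with every bond kept intact.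

Around C4-C5 of case A, C9 bears a hydroxy group, C1 bears a branched alkyl carbon, C8 belongs to a fused ring and C6 bears a hydrogen. In the flat form of case A C9 lines up with C6, and C1 with C8. The angle between the two ring planes of case A goes from about 65° in the starting form to 7° at the top of the barrier and to about 60° in the final form. The group joined through C1-C7 of case A turns as well. That group is the piperidine ring, attached by its carbon opposite the ring nitrogen. H6 sits on the naphthalene unit and O2 on the five-membered ring. On the edge where C9 of case A faces C6, the closest contact at the top of the barrier is O2···H6 at 1.96 Å. The zero is the first minimum, in gas-phase electronic energy. The turn passes over a barrier of 18.2 kcal/mol for case A. One starting conformer of each molecule was followed. The end minus the start of case A comes to 0.7 kcal/mol, and the two count as level. The potential was built to copy ωB97M-V/def2-TZVPD.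

Around C12-C17 of case B, C15 bears a hydrogen, C13 bears a methoxy group, N11 belongs to a fused ring and C10 bears a branched alkyl carbon. In the flat form of case B C13 lines up with N11, and C15 with C10. The twist about C12-C17 of case B goes from about 70° in the starting form to 8° at the top of the barrier and to about 75° in the final form. N14 is the ring nitrogen bonded to N11, within the five-membered ring, and O16 is the oxygen attached to C13. On the edge where C13 of case B faces N11, the closest contact at the top of the barrier is O16···N14 at 2.49 Å. The path reaches a saddle point 34.0 kcal/mol above the start for case B. The step of case B ends 2.9 kcal/mol above its start. Each molecule has one located transition state here, and others may exist. The two barriers now stand side by side, each counted from its own starting form. From case A to case B the barrier goes up by 15.8 kcal/mol. The drawings vary in their branched side groups too, with a piperidine ring in case A and, in case B, a carbon bearing a carboxylic acid and a tert-butyl ether. These are different molecules, so a gap in barrier need not come from the axis alone.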